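Notes, reactant end of the path. Two partners, and no bond joins them as drawn. The first is `[CH2:2]=[NH+:5][CH2-:9]`: a chain of three heavy atoms, C2, N5 and C9. C2 is a methylene end, drawn double to N5, and N5 carries the formal plus charge and one hydrogen. C9 is the other end, drawn single to N5, and it carries the formal minus charge. The second partner is `Fc1ccc([C:7]#[CH:8])cc1`: C7 and C8 share a triple bond, C8 is the terminal carbon with one hydrogen, and C7 is bonded to a benzene ring that has fluorine at the opposite position.

On the right of the arrow stands `Fc1ccc([C:7]2=[CH:8][CH2:2][NH:5][CH2:9]2)cc1`. Reading the labels: C2 is now bonded to C8 and C9 to C7, so a ring closes, with five atoms: C7, C8, C2, N5 and C9. Two bonds form, C2-C8 and C9-C7. C2-N5 drops to a single bond. C8-C7 is drawn triple on the left and double on the right. The formal charges are gone, and N5 keeps its hydrogen. The fluorinated ring remains on C7.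

The step drawn here, read from left to right, is a 1,3-dipolar cycloaddition of an azomethine ylide to an alkyne.

To follow this step I need energies and bond orders. The setting, unless another is named: electronic energy, B3LYP-D3(BJ)/def2-SVP, the gas phase, with a barrier measured from the complex of the two partners. By bond order is meant the Wiberg bond order in the IAO basis.

The pairs to watch are C2 with C8 and C9 with C7. The point at 1% of the stretch of the path in which the bonds change has an electronic energy at B3LYP-D3(BJ)/def2-SVP in the gas phase of 1.5 kcal/mol above the complex of the two partners, with 2.73 Å for C2-C8 (bond order 0.09), 2.83 Å for C9-C7 (0.06).

Where does the transition state lie? The transition state lies at 22% of the stretch of the path in which the bonds change.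

How high is it? In the calculation the climb comes out as a 2.8 kcal/mol barrier at B3LYP-D3(BJ)/def2-SVP in the gas phase, in electronic energy, above the complex of the two partners, and next to it stands a 4.2 kcal/mol barrier at ωB97M-V/def2-TZVP//B3LYP-D3(BJ)/def2-SVP in the gas phase, in electronic energy, above the complex of the two partners.

How far have the bond changes come at that saddle point? Judged by how far the bond changes have come at the transition state, 17% on average (under 40% early, over 60% late), the transition state is early; the per cent of the stretch says where it lies on the way, which is another measure.

The path runs in one stage.

Back to C2-C8 and C9-C7, the two new bonds. The point at 97% of the stretch of the path in which the bonds change has an electronic energy at B3LYP-D3(BJ)/def2-SVP in the gas phase of 63.3 kcal/mol below the complex of the two partners, with 1.57 Å for C2-C8 (bond order 0.98), 1.66 Å for C9-C7 (0.91). The path goes on beyond the point at 97% of that stretch: the energy there is still 15.8 kcal/mol above the minimum at the product end of the path. For the whole step the calculation gives a reaction energy of -79.1 kcal/mol at B3LYP-D3(BJ)/def2-SVP in the gas phase, in electronic energy, between the minima at the two ends of the path.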